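The bonds that change in `O=C[C@H:4]1[CH2:9][CH:7]=[N:2]1>>O=C/[CH:4]=[N:2]\[CH:7]=[CH2:9]` are C9-C4, C9-C7, N2-C4 and C7-N2. C9-C4 breaks. C9-C7 rises to a double bond. N2-C4 rises to a double bond. C7-N2 drops to a single bond.

As drawn, from left to right, this step is a four-electron ring opening of a 1-azetine.

I read the drawing as I would read any scheme from a colleague. The reactant is a four-membered ring with one nitrogen, one ring double bond and an aldehyde group on a ring carbon. The product is an open chain. The aldehyde group stays on C4, and N2 ends up carrying the vinyl group built from C7 and C9. Nothing comes in from outside and no hydrogen moves, so the same atoms are simply rewired. The transition state has the aldehyde carbonyl group s-trans to the forming N2-C4 double bond.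

What I want from the calculation is a figure for the climb to that saddle point, yet one saddle point can be quoted as several figures, all of them correct. How high is the barrier in the reference convention? What does it read when the method changes and the geometries stay put? What does a solvent do to it? And where does the step end up in energy?

Before any figure means anything, I need to know how it was counted: unless something else is named, an energy here is an electronic energy at ωB97M-V/def2-TZVP on geometries from B3LYP-D3(BJ)/def2-SVP in the gas phase, and a barrier is counted from the reactant at its lowest located minimum.

The climb from `O=C[C@H]1CC=N1` to the saddle point comes out as a barrier of 29.8 kcal/mol in electronic energy above the reactant at its lowest located minimum at ωB97M-V/def2-TZVP//B3LYP-D3(BJ)/def2-SVP in the gas phase.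

That is one figure from one method. Now the structures stay fixed and the method is swapped. Side by side, on the geometries optimised at B3LYP-D3(BJ)/def2-SVP, the saddle point's and those of the minima on both sides, the barrier in electronic energy above the reactant at its lowest located minimum in the gas phase comes to 26.1 kcal/mol at B3LYP-D3(BJ)/def2-SVP, 26.5 kcal/mol at B3LYP/6-31G(d), 29.0 kcal/mol at PBE0-D3(BJ)/def2-SVP, 27.5 kcal/mol at PBE0-D3(BJ)/def2-TZVP and 29.8 kcal/mol at ωB97M-V/def2-TZVP.

Each of those figures can also be read against the method that produced the geometries. For the first comparison, going from B3LYP-D3(BJ)/def2-SVP to B3LYP/6-31G(d)//B3LYP-D3(BJ)/def2-SVP, in electronic energy in the gas phase, moves the barrier, counted from the reactant at its lowest located minimum, by 0.4 kcal/mol, which counts as about the same. Next, going from B3LYP-D3(BJ)/def2-SVP to PBE0-D3(BJ)/def2-SVP//B3LYP-D3(BJ)/def2-SVP, in electronic energy in the gas phase, raises the barrier, counted from the reactant at its lowest located minimum, by 2.9 kcal/mol. Third, going from B3LYP-D3(BJ)/def2-SVP to PBE0-D3(BJ)/def2-TZVP//B3LYP-D3(BJ)/def2-SVP, in electronic energy in the gas phase, raises the barrier, counted from the reactant at its lowest located minimum, by 1.4 kcal/mol.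

Solvent comes last, with two solvents, each treated by two continuum models. To begin, going from the gas phase to a conductor-like polarizable continuum model of acetonitrile at B3LYP-D3(BJ)/def2-SVP, in electronic energy, moves the barrier, counted from the reactant at its lowest located minimum, by 0.8 kcal/mol, which counts as about the same. For the second model of that solvent, going from the gas phase to the SMD (solvation model based on density) continuum model of acetonitrile at B3LYP-D3(BJ)/def2-SVP, in electronic energy, moves the barrier, counted from the reactant at its lowest located minimum, by 0.1 kcal/mol, which counts as about the same. Turning to the other solvent, going from the gas phase to a conductor-like polarizable continuum model of toluene at B3LYP-D3(BJ)/def2-SVP, in electronic energy, moves the barrier, counted from the reactant at its lowest located minimum, by 0.4 kcal/mol, which counts as about the same. With its second model, going from the gas phase to the SMD (solvation model based on density) continuum model of toluene at B3LYP-D3(BJ)/def2-SVP, in electronic energy, moves the barrier, counted from the reactant at its lowest located minimum, by 0.4 kcal/mol, which counts as about the same.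

That leaves the other end of the path, the open chain `C=C/N=C\C=O`. The step shows a reaction energy of -6.9 kcal/mol in electronic energy between the minima at the two ends of the path at B3LYP-D3(BJ)/def2-SVP in the gas phase. It also has a reaction energy of -1.3 kcal/mol in electronic energy between the minima at the two ends of the path at ωB97M-V/def2-TZVP//B3LYP-D3(BJ)/def2-SVP in the gas phase.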